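Start with what sits where. In `CC[C:2](C)=[N+:7]=[N-:3]` the end carbon C2 carries a methyl group and an ethyl group, N7 stands in the middle of the chain, and the terminal nitrogen N3 carries nothing at all. In `N#CC[CH:1]=[CH2:6]` the double bond runs between C1 and C6. C1 carries the cyanomethyl group and one hydrogen, and C6 is a plain methylene end. The cyano group stands one methylene away from C1.

Each end of the three-atom chain has to meet one end of the double bond, and there are two ways to pair them. Paths 4 and 3 join C2 to C1 and N3 to C6. In these two paths C2-C1 and N3-C6 form, C1-C6 drops to a single bond, and C2-N7 drops to a single bond. The products are `CC[C@@:2]1(C)[N:7]=[N:3][CH2:6][C@H:1]1CC#N` from path 4 and `CC[C@@:2]1(C)[N:7]=[N:3][CH2:6][C@@H:1]1CC#N` from path 3. Paths 2 and 1 use the other pairing, and in them C2-C6 and N3-C1 form. Their products are `CC[C@:2]1(C)[CH2:6][C@@H:1](CC#N)[N:3]=[N:7]1` from path 2 and `CC[C@@:2]1(C)[CH2:6][C@@H:1](CC#N)[N:3]=[N:7]1` from path 1. All four products have a five-membered ring with two neighbouring nitrogens, and C2 ends up bearing both alkyl groups and two ring bonds. Within each pair the bonds are the same, and the products differ only in the relative handedness of C2 and C1. In the C2-C1 products those two centres are neighbours, and in the other two products C6 stands between them.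

The forecaster reasoned that C2 with its two alkyl groups would seek the open end C6 while the slim N3 would take C1. It expected that paths 2 and 1 would lie clearly below paths 3 and 4. The forecaster reasoned that path 2 should edge out path 1 with its cyanomethyl group anti to the ethyl group. It expected that path 4 would come out above path 3 with its cyanomethyl group syn to the ethyl group.

What follows is electronic energy at ωB97M-V/def2-TZVP on geometries from B3LYP-D3(BJ)/def2-SVP in the gas phase wherever nothing else is named, with each barrier counted from the separated molecules. On the four barriers, the blind forecast that the barriers would rise in the order path 2, path 1, path 3 and path 4 holds as far as the calculation tells them apart: in rising order of the barrier in electronic energy above the separated molecules at ωB97M-V/def2-TZVP//B3LYP-D3(BJ)/def2-SVP in the gas phase: path 1, 8.4 kcal/mol, and path 2, 8.4 kcal/mol, about the same; path 3, 11.9 kcal/mol, and path 4, 12.1 kcal/mol, about the same.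

For the transition states, by bond order is meant the Wiberg bond order in the IAO basis, by charge the IAO charge, at B3LYP-D3(BJ)/def2-SVP. On the position along the path, the transition state is early in all four paths. In the pair that joins C2 to C1, the calculation has 2.29 Å for C2-C1 and 2.22 Å for N3-C6 at the transition state of path 4, and 2.29 Å for C2-C1 and 2.22 Å for N3-C6 at the transition state of path 3. C2-C1 and N3-C6 are about equally far along at the transition state of path 4, and C2-C1 and N3-C6 are about equally far along at the transition state of path 3. In the pair that joins C2 to C6, the optimised structures have 2.23 Å for C2-C6 and 2.31 Å for N3-C1 at the transition state of path 2, and 2.23 Å for C2-C6 and 2.31 Å for N3-C1 at the transition state of path 1.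

Set the paths of that second pair side by side. The barrier in electronic energy above the separated molecules at ωB97M-V/def2-TZVP//B3LYP-D3(BJ)/def2-SVP in the gas phase of path 1 and that of path 2 lie 0.0 kcal/mol apart, which counts as about the same. Path 2 and path 1 lie too close to name a winner. Across the two pairings, the barrier in electronic energy above the separated molecules at ωB97M-V/def2-TZVP//B3LYP-D3(BJ)/def2-SVP in the gas phase of path 2 lies 3.5 kcal/mol below that of path 3. Against the remaining path, the barrier in electronic energy above the separated molecules at ωB97M-V/def2-TZVP//B3LYP-D3(BJ)/def2-SVP in the gas phase of path 2 lies 3.7 kcal/mol below that of path 4.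

Each path also has a barrier from the geometry calculation itself. Path 4 has an 8.5 kcal/mol barrier in electronic energy above the separated molecules at B3LYP-D3(BJ)/def2-SVP in the gas phase on path 4. Path 3 has an 8.4 kcal/mol barrier in electronic energy above the separated molecules at B3LYP-D3(BJ)/def2-SVP in the gas phase on path 3. Path 2 has a 4.8 kcal/mol barrier in electronic energy above the separated molecules at B3LYP-D3(BJ)/def2-SVP in the gas phase on path 2. Path 1 has a 4.8 kcal/mol barrier in electronic energy above the separated molecules at B3LYP-D3(BJ)/def2-SVP in the gas phase on path 1.

Next comes the terminal nitrogen. In rising order of the charge on N3 at the transition state: path 1, -0.13 e, and path 2, -0.13 e, about the same; path 3, -0.10 e, and path 4, -0.10 e, about the same. Does the charge on N3 at the transition state go along with the barrier here? Among the four paths, in every pair that differs in both, the lower barrier in electronic energy above the separated molecules at ωB97M-V/def2-TZVP//B3LYP-D3(BJ)/def2-SVP in the gas phase goes with the more negative charge on N3 at the transition state. Now the reaction energies. In rising order of the reaction energy in electronic energy between the separate, relaxed molecules of the two sides at ωB97M-V/def2-TZVP//B3LYP-D3(BJ)/def2-SVP in the gas phase: path 2, -45.2 kcal/mol, and path 1, -44.5 kcal/mol, about the same; path 3, -42.4 kcal/mol, and path 4, -41.6 kcal/mol, about the same. Does the reaction energy go along with the barrier here? Among the four paths, in every pair that differs in both, the lower barrier in electronic energy above the separated molecules at ωB97M-V/def2-TZVP//B3LYP-D3(BJ)/def2-SVP in the gas phase goes with the lower reaction energy between the separate, relaxed molecules of the two sides.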